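`C[C:1]([CH3:7])=[CH:8][CH-:10][N+:9]#[C:5]C#N>>C[C:1](=[CH2:7])/[CH:8]=[CH:10]\[N:9]=[CH:5]\C#N`

`C[C:1]([CH3:7])=[CH:8][CH-:10][N+:9]#[C:5]c1ccncc1>>C[C:1](=[CH2:7])/[CH:8]=[CH:10]\[N:9]=[CH:5]\c1ccncc1`

The two reactions shown share their class: either one, taken from left to right as drawn, is a [1,6] shift of hydrogen from a methyl group, cis to the dipole on the far carbon of the vinyl group, to the nitrile carbon of a C-vinyl nitrile ylide, giving a 2-azatriene.

Both reactions are built on the same chain of reacting atoms, C7, C1, C8, C10, N9 and C5, and H7 stands on C7 on the left-hand side and on C5 on the right-hand side. The left-hand side of the cyano member and of the 4-pyridyl member is a nitrile ylide: C1 carries two methyl groups, one of them C7, and is double-bonded to C8, C10 bears a formal negative charge, and N9 bears a formal positive charge and is triply bonded to C5. The right-hand side of each is an azatriene with no formal charges. H7-C5 forms and H7-C7 breaks. C7-C1 rises to a double bond, C8-C10 rises to a double bond, and C1-C8 drops to a single bond. The triple bond between nitrogen and the nitrile carbon is drawn as a double bond on the right-hand side. The one group that is changed is the substituent on C5: a cyano group in the cyano member, and in the 4-pyridyl member a six-membered ring with its nitrogen opposite the carbon bound to C5. On both sides this group stands directly on C5, an atom whose bonds change, and on the right-hand side C5 holds the former H7 beside it.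

For both members the reaction energy is taken between the reactant and the product, each at its lowest located minimum, right-hand side less left-hand side; in the solvent model no structure is relaxed again: reactants and products stand as optimised in the gas phase; reaction energies are ranked with their signs, the more negative being the lower, and not ranked at 1.0 kcal/mol or less apart; the four reaction energies are electronic energies, computed at B3LYP-D3(BJ)/def2-SVP.

In the gas phase the reaction energy of the cyano member is -21.4 kcal/mol and that of the 4-pyridyl member -24.7 kcal/mol; the difference comes to 3.3 kcal/mol, and the lower value belongs to the 4-pyridyl member.

Taken in a conductor-like polarizable continuum model of acetonitrile, the reaction energy is -21.1 kcal/mol in the cyano member's case and -24.1 kcal/mol in the 4-pyridyl member's, so that the 4-pyridyl member lies 3.0 kcal/mol lower.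

Subtracting the cyano member's reaction energy from the 4-pyridyl member's gives the energy of a formal exchange: the 4-pyridyl member's reaction forwards, the cyano member's backwards.

Between the gas phase and the conductor-like model of acetonitrile the shifts in reaction energy are +0.3 kcal/mol for the cyano member, +0.6 kcal/mol for the 4-pyridyl member: the difference goes from -3.3 kcal/mol to -3.0 kcal/mol, a change of 0.3 kcal/mol.

From 113 reactions of this class 123 pairs were formed and counted: by size, reaction energies shift by 0.3 kcal/mol in the median and differences change by 0.3 kcal/mol; eight in ten differences change by no more than 0.7 kcal/mol; for the 88 pairs that can be ranked in the gas phase, the ranking in the conductor-like model of acetonitrile is the same in 78, reversed in none and too close to call in 10; this pair is one of the pairs counted for the class.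

On a further pair from this class, the difference in the conductor-like model of acetonitrile can be put equal to the one in the gas phase, a rule that is off by 0.7 kcal/mol or less eight times out of ten; the ranking is kept in 78 of 88 ranked pairs; single reaction energies are shifted no more than differences in this class: 0.3 kcal/mol against 0.3 kcal/mol in the median; what is measured is the change of medium, not the error of the continuum model.

In this pair the difference changes by 0.3 kcal/mol, within the rule's 0.7 kcal/mol; the 4-pyridyl member stays the lower member, in the gas phase and in the conductor-like model of acetonitrile.

How often such an estimate holds was counted on some computed cases of the class; for further cases it may hold less often.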